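`c1ccc(N(C)[CH2:1][C:6]([NH:4][c:5]2c(scc2)C(=O)OC)=[O:2])cc1`

Both sides of this step keep every bond: the thiophene ring with its methyl ester, the amide link, and the arm on C1 ending in a nitrogen that carries methyl and phenyl. Here is the molecule: `c1ccc(N(C)[CH2:1][C:6]([NH:4][c:5]2c(scc2)C(=O)OC)=[O:2])cc1`. The moving part is C6-N4, with the ring on one side and the carbonyl and its arm on the other.

The step is a rotation about the bond from carbon to nitrogen in an N-aryl amide. The side of O2 is held by C5 at the start and by H4 at the end. OrbMol v2 (a neural network potential) supplied both energies and geometries.

The forecast had a note on the starting form, the drawing and the kind of step, and no number. The forecaster read C6-N4 as a partial double bond, one whose rotation had to break the amide resonance. At the start it saw H4 tied to the neighbouring ester carbonyl and in weak contact with the amine nitrogen on C1, while the ring hydrogen beside C5 touched O2 and helped keep the start flat. At the end it pictured the thiophene jammed beside the C1 arm, with the contacts to O2 and the amine gone, the ester contact weakened and the dipoles less favourable, and it placed the end well above the start. For the barrier it reasoned that the N4 lone pair was already shared with an electron-poor ring carrying an ester, leaving less resonance to lose than in a simple alkyl amide, and that the pair could keep feeding the ring at the saddle point as N4 pyramidalised. The extra stabilisation of the start pushed its estimate back up a little. It also expected C6-N4 to stretch at the saddle point as that bond lost its double-bond character.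

Now the calculation. Barriers count from the first minimum, in gas-phase electronic energy. The calculation yields a saddle point 16.9 kcal/mol above the start. The barrier comes from a single starting conformer. The forecast of 15.5 kcal/mol for the barrier proved 1.4 kcal/mol too low. Only one of the two paths over the top was computed.

Next, the energy balance of the whole step. The step ends 6.1 kcal/mol above its start. That leaves a return barrier of 10.8 kcal/mol. The guess for the end minus the start, 5.5 kcal/mol, came out 0.6 kcal/mol too low.

On to the geometry. At the start C6-N4 is 1.37 Å, at the saddle point 1.44 Å, at the end 1.38 Å. The guess for the axis at the saddle point, 1.43 Å, ended up 0.01 Å too short. At the transition state the angle sum at N4 comes to about 345°; it is 360° at the start and 358° at the end. It helps to trace the turn by hand, one group at a time. The torsion O2-C6-N4-H4 goes from about 180° through 66° in the transition state to about 15°. At the start the dihedral angle O2-C6-N4-C5 is about 0°, at the saddle point -72°, at the end about 180°. At the transition state both groups on N4 lean toward O2, one on each face of the carbonyl plane. Two neighbouring bonds finish the check. At the saddle point C6-O2 stands at 1.20 Å; it is 1.21 Å at the start and 1.21 Å at the end. At the start C6-C1 is 1.53 Å, at the saddle point 1.52 Å, at the end 1.53 Å. One last line on where these numbers come from. OrbMol v2 stands in for ωB97M-V/def2-TZVPD.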